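`[CoH:1]<-1(<-[P:2](c2ccccc2)(c2ccccc2)c2ccccc2)(<-[CH:6](OC(=O)CC2=C(O)C(=O)c3ccccc3C2=O)=[CH2:4]1)(<-[C-:5]#[O+])<-[C-]#[O+]`

The ester on C6, whose arm ends in a hydroxynaphthoquinone ring, stays the same on both sides of this step, and you can set it aside for now. Your question was a short one: what does H1 do to the alkene on cobalt? Here is the step in full.

`[CoH:1]<-1(<-[P:2](c2ccccc2)(c2ccccc2)c2ccccc2)(<-[CH:6](OC(=O)CC2=C(O)C(=O)c3ccccc3C2=O)=[CH2:4]1)(<-[C-:5]#[O+])<-[C-]#[O+]>>[Co:1]([C@@H:6]([CH3:4])OC(CC1C(c2c(C(C=1O)=O)cccc2)=O)=O)(<-[P:2](c1ccccc1)(c1ccccc1)c1ccccc1)(<-[C-]#[O+])<-[C-:5]#[O+]`

The step is a hydride shift from cobalt to the end carbon of a bound alkene. C6 carries the ester oxygen, and C4 is the methylene end of the alkene. Arrows mark ligand atoms that lend electrons to the metal, and neighbouring carbons with arrows are held side-on as one unit. At the start Co1 holds triphenylphosphine and two carbon monoxide ligands. H1 and the side-on alkene complete the set, and C5 is the carbon of the labelled carbonyl. At the end of the drawing, C6 is bonded to Co1, to the ester oxygen and to C4, now a methyl group.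

The forecaster saw the drawing, the kind of step, the method and a note on the starting form, and no number. It judged the metal to be a saturated centre and reasoned that the alkene, out of line with the Co1-H1 bond, had to turn about its axis before C4 could reach H1. The forecaster expected that turn to add to the cost, as it gave up some of the electrons the metal lends back to the alkene. It also weighed the bulky phosphine beside H1, which crowded the turning substituent, against C4 being the unhindered end carbon and the ester arm swinging clear of the phosphine. It settled on a moderate barrier, above that of a well-aligned alkene yet still modest, reasoning that hydrogen moves easily on cobalt. The forecaster reasoned that the oxygen on C6 strengthened the bond from metal to carbon in the branched alkyl, and that an agostic contact from C4 or the ester carbonyl oxygen could fill the vacant site. It judged that the new carbon-hydrogen and metal-carbon bonds roughly repaid what was lost, giving a slightly downhill step. For the saddle point it expected an agostic-like shape, with Co1-H1 stretched only modestly as the metal kept its hold on the moving hydrogen, and with C4-H1 still long.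

OrbMol v2 (a neural network potential) provided both energies and geometries; OrbMol v2 was fitted to ωB97M-V/def2-TZVPD, and a small network taught at that level on similar steps corrected both geometries and energies. All three points were computed with paired spins, as a singlet. C4-H1 forms while Co1-H1 and Co1-C4 turn into an agostic contact. Begin with the hydrogen on its way. C4-H1 runs from 1.63 Å at the transition state to 1.15 Å in the second minimum; the guess of 1.68 Å for C4-H1 at the transition state was 0.05 Å too long. Now look at what it leaves. Co1-H1 is 1.47 Å in the first minimum, 1.48 Å in the transition state and 1.79 Å in the second minimum; on Co1-H1 at the saddle the forecaster gave 1.51 Å, which is 0.03 Å too long. The carbon that gives up the metal comes next. Co1-C4 reads 2.07 Å in the transition state, against 2.02 Å in the first minimum and 2.22 Å in the second minimum. The alkene has its own part in the story. C6-C4 passes from 1.40 Å in the first minimum to 1.41 Å in the transition state and to 1.49 Å in the second minimum. At the saddle point Co1-C6 is 2.00 Å, in the second minimum 1.92 Å. The labelled carbonyl takes part too. In the first minimum Co1-C5 is 1.82 Å, at the saddle point 1.78 Å, in the second minimum 1.76 Å. The saddle point has a shape worth reading. The angle C6-Co1-H1 measures 86° in the transition state, and the angle Co1-H1-C4 is 83° at the saddle. The alkene starts turned across the bond from Co1 to H1 and has not fully lined up at the transition state. At the start P2 stands beside H1 on Co1, and at the end it still stands beside H1. The drawing leaves it out, but at the end H1 and C4 are still held by Co1, an agostic contact.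

Now for the energy. The zero is the starting form, in gas-phase electronic energy. The step has an activation barrier of 10.2 kcal/mol. A single initial conformer underlies the barrier. On the barrier the forecaster said 13.0 kcal/mol, which is 2.8 kcal/mol too high. The profile also holds a return barrier of 12.9 kcal/mol. Counted from the start, the final form is 2.7 kcal/mol lower; the guess for the end minus the start, -3.0 kcal/mol, came out 0.3 kcal/mol too low. One last word for your notebook. Zero-point energy is left out of the electronic energies, while a hydrogen moves in this step. Forms with the ligands rearranged were not computed. No other reactive group of the molecule was tested.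

The drawing fixed which carbon ends on cobalt, and the calculation did not choose it.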